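Study notes on one proton step. The forecaster could see the structures and the bonds that change, and it could see no number of the calculation. That was all it had to reason from. The step as drawn: `CC(C)(C)O[C@:11](Oc1ccccc1)([N@H+:5](CC(=O)O)C[C@@H]1C=Nc2nc(N)nc(O)c21)[O-:9].c1c[nH:2][c:4](=[O:3])cc1>>CC(O[C@:11]([OH:9])(Oc1ccccc1)[N:5](C[C@@H]1C=Nc2c1c(O)nc(n2)N)CC(O)=O)(C)C.[c:4]1([OH:3])[n:2]cccc1`. What happens here is a proton relay through 2-pyridone which converts a zwitterionic tetrahedral adduct into the neutral one.

Reading the drawing: C11 bears O9 with a negative charge, N5 with a positive charge and H5, a tert-butoxy oxygen and a phenoxy oxygen. The pyridone has H2 on N2 and O3 on C4. Two bonds form, O9-H2 and H5-O3, and two break, N5-H5 and N2-H2.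

The forecaster reasoned that charges on nearby atoms would be poorly stabilised in the gas phase, so it expected their neutralisation to release a lot of energy. It judged the oxide to be by far the strongest base present and the ammonium a fairly strong acid. The forecaster assumed that short, strong contacts held the partners close, and it expected the main cost to be shifting the protons before the charges collapsed. It thought the tautomer penalty of the pyridone would be small beside the gain from neutralisation. The forecaster pictured H2 shifting first, and it reasoned that the oxide would pull hard on the ring hydrogen. It expected H2 to be nearly shared at the transition state. The forecaster reasoned that O3 would become more basic only as H2 left, so it expected N5-H5 to be moderately elongated.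

Now the calculation. The source of the structures and energies is OrbMol v2, which is a neural network potential. Note for later: the measure is gas-phase electronic energy, from the minimum at the start of the path; at the reactant end the molecules lie together as one complex.

This step has a barrier of 6.6 kcal/mol. The blind forecast of 3.0 kcal/mol for the barrier ended up 3.6 kcal/mol too low. The energy balance comes to a -0.8 kcal/mol reaction energy between the path's two minima, the products lying together as one complex. At this level and between these minima, the step releases less energy than the forecaster expected. The start is one located arrangement of the partners, in one conformer, which need not be the lowest.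

Next, the geometry. The pyridone side gives N2-H2 at 1.04 Å at the start of the path and an N2-H2 distance of 1.37 Å at the transition state. O3 comes in with H5-O3 of length 1.40 Å in the transition structure and an H5-O3 distance of 0.99 Å at the path's end.

For how far each bond has changed: bond orders are of Wiberg's kind, taken from GFN2-xTB. The pair that forms shows an O9-H2 bond order of 0.53 at the transition state and an H5-O3 bond order of 0.26. The pair that breaks shows an N5-H5 bond order of 0.63 and an N2-H2 bond order of 0.33. The heavy-atom bonds on the list show a C11-O9 bond order of 1.13, an N5-C11 bond order of 0.80 and an O3-C4 bond order of 1.35.

Back to lengths, on the ammonium side. The reactant has N5-H5 at 1.04 Å at the path's reactant end. The saddle point has an N5-H5 separation of 1.14 Å at the transition state. The guess of 1.18 Å for N5-H5 came out 0.04 Å too long. N5-H5 in the transition state, 1.14 Å, is shorter than N2-H2, 1.37 Å.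

Now the oxide side. The product has an O9-H2 length of 1.00 Å at the path's product end. The saddle point shows O9-H2 at 1.13 Å in the transition structure. The forecast of 1.17 Å for O9-H2 turned out 0.04 Å too long. The potential was trained to match ωB97M-V in def2-TZVPD. The energy of the saddle point was lowered by three tenths of a kcal/mol, a correction fitted to DFT on similar steps. Electronic energies hold no zero-point energy, and a hydrogen moves in this step.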